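Notes to self on the formamide plus formic acid rearrangement. What the forecaster could see: the two drawn reactants, the drawn product, the list of bonds that change, the level and the medium. What it could not see: any energy, any length, any bond order from the calculation.

The structures to start with. The labelled reaction is `O[CH:6]=[O:7].O=[CH:5][NH:1][CH3:2]>>O=[CH:5][CH2:2][NH:1][CH:6](O)[OH:7]`, and partner A is `[CH3:2][NH:1][CH:5]=O`, which bears N1, C2, H2 and C5, and partner B is `[O:7]=[CH:6]O`, which bears C6 and O7. Reading the drawing: C2 carries H2 and is bonded to N1, and N1 is bonded to the formyl carbon C5. In the product C2 sits between C5 and N1, and N1 is joined to C6, which carries two hydroxyl groups. So three bonds form and two break. C2-C5, O7-H2 and C6-N1 are the new bonds. C2-H2 breaks and N1-C5 breaks. The reacting atoms form a ring of six atoms at the transition state.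

Now the forecaster's reasoning, kept short. The forecaster reasoned that the structures offer no easy route for so many bond changes in a single event. It thought the methyl hydrogen would be reluctant to leave as a proton, and it thought the amide nitrogen would be a poor nucleophile. The forecaster pictured a tight three-atom arrangement of N1, C2 and C5 during the shift, with the acid expected to bridge the other side. The forecaster judged that the acid should help somewhat by taking the hydrogen at oxygen and the nitrogen at carbon in a cyclic way. From this the barrier was expected to lie beyond that of any ordinary addition or proton transfer. The forecaster also reasoned that both the cleavage at the methyl hydrogen and the carbon-carbon bond making would need to progress before any payoff, so it expected a central transition state. At that point C2-C5 should be partly made and C2-H2 should be partly stretched.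

On to the computed side, geometry to begin with. For the carbon-carbon contact the optimised saddle point has C2-C5 measuring 2.06 Å at the transition state. The forecast of 2.10 Å for C2-C5 came out 0.04 Å too long, which counts as a hit. For the methyl hydrogen, the same structure has C2-H2 measuring 2.18 Å, against C2-H2 measuring 1.10 Å at the reactant end of the path. The blind forecast of 1.35 Å for C2-H2 at the transition state came out 0.83 Å too short. The hydrogen's new partner is O7, and the calculation finds O7-H2 measuring 0.98 Å.

How far has each bond come? A convention for these notes: bond orders are Wiberg bond orders in the IAO basis and charges are IAO charges, at B3LYP-D3(BJ)/def2-SVP. For the hydrogen transfer, C2-H2 has made 92% of its change in bond order at the transition state, and O7-H2 has made 90% of its change in bond order. At the nitrogen, C6-N1 has made 80% of its change in bond order. The two bonds at C5 are a separate matter: C2-C5 has made 38% of its change in bond order, and N1-C5 has made 36% of its change in bond order. As a single figure, on average the several forming and breaking bonds stand at 67% of their change in bond order. Position of the saddle point: the blind forecast that the transition state would be central does not hold: the transition state is late.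

Energies. Convention again, so I do not mix things up when I reread this: the level is ωB97M-V/def2-TZVP//B3LYP-D3(BJ)/def2-SVP in the gas phase and the energies are given in electronic energy, unless something else is named; a barrier is counted from the complex of the two partners. The end points of the path are separated by a 22.7 kcal/mol reaction energy in electronic energy between the minima at the two ends of the path at ωB97M-V/def2-TZVP//B3LYP-D3(BJ)/def2-SVP in the gas phase. The climb itself comes out as a barrier in electronic energy above the complex of the two partners at ωB97M-V/def2-TZVP//B3LYP-D3(BJ)/def2-SVP in the gas phase that comes to 79.4 kcal/mol. The blind forecast of 76.0 kcal/mol for the barrier in electronic energy above the complex of the two partners at ωB97M-V/def2-TZVP//B3LYP-D3(BJ)/def2-SVP in the gas phase came out 3.4 kcal/mol too low.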